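When `C[C@@]1(c2ccccn2)C=CCS1(=O)=O` loses sulfur dioxide, what separates the path to the E-alkene from the path to the Z-alkene, and which of the two has the lower barrier? Both paths leave from one and the same structure, `C[C@@:5]1(c2ccccn2)[CH:2]=[CH:1][CH2:4][S:7]1(=O)=O`, and both break the same bonds; what differs is the geometry about C5-C2 in the diene that results. The ring of this structure has five members: one sulfur atom and four carbon atoms. The sulfur carries two oxygen atoms. C5, bonded to S7, bears a methyl group and a pyridine ring. C4, a methylene carbon, is bonded to S7 as well. The double bond of the ring lies between C2 and C1, with C2 bonded to C5 and C1 bonded to C4.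

Reading the drawing, the bond changes are the same on both paths. C5-S7 and C4-S7 break, and sulfur dioxide leaves. C5-C2 rises to a double bond, C1-C4 rises to a double bond, and C2-C1 drops to a single bond. The four carbons C5, C2, C1 and C4 become the backbone of the diene, with C4 as its methylene end. The two dienes differ in how the methyl group and the pyridine ring on C5 stand about C5-C2. The E-alkene path is written `C[C@@:5]1(c2ccccn2)[CH:2]=[CH:1][CH2:4][S:7]1(=O)=O>>C/[C:5](c1ccccn1)=[CH:2]\[CH:1]=[CH2:4].O=[S:7]=O`. The Z-alkene path is written `C[C@@:5]1(c2ccccn2)[CH:2]=[CH:1][CH2:4][S:7]1(=O)=O>>C/[C:5](c1ccccn1)=[CH:2]/[CH:1]=[CH2:4].O=[S:7]=O`.

Three things are open. How long are the two breaking bonds at each transition state? How high is each barrier? What sets the two transition states apart?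

Start with the E-alkene path. The optimised saddle point of this path has lengths of 2.45 Å for C5-S7 and 2.26 Å for C4-S7 at the E-alkene transition state. Comparing its two breaking bonds, C4-S7 at the E-alkene transition state, 2.26 Å, is shorter than C5-S7, 2.45 Å. Now the Z-alkene path, with the same two bonds in view. Its saddle point has lengths of 2.50 Å for C5-S7 and 2.25 Å for C4-S7 at the Z-alkene transition state. Here too, C4-S7 at the Z-alkene transition state, 2.25 Å, is shorter than C5-S7, 2.50 Å.

Where does each saddle point stand between reactant and products? In what follows, bond orders are Wiberg bond orders in the IAO basis, at B3LYP-D3(BJ)/def2-SVP. On that question, the transition state is central in both paths.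

Now the height of the barriers. Barriers are counted from the reactant at its lowest located minimum; unless something else is named they are given in electronic energy, in the gas phase, at ωB97M-V/def2-TZVP//B3LYP-D3(BJ)/def2-SVP. Set side by side, from the Z-alkene path to the E-alkene path the barrier in electronic energy above the reactant at its lowest located minimum at ωB97M-V/def2-TZVP//B3LYP-D3(BJ)/def2-SVP in the gas phase goes down by 1.2 kcal/mol, from 33.5 kcal/mol to 32.3 kcal/mol. On the fork itself, the E-alkene path is favoured over the Z-alkene path, of the paths computed.

What sets the two transition states apart? Attention goes to the bond between S7 and C5, the carbon with the methyl group and the pyridine ring. Between the two saddle points, C5-S7 at the Z-alkene transition state, 2.50 Å, is longer than that bond at the E-alkene transition state, 2.45 Å. For the other measures of the two structures, the two paths are about the same in the C4-S7 distance, the mean share of their change in bond order that the two breaking bonds have made and the synchronicity, all at the transition state.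

How do the two reaction energies compare? The reaction energy in electronic energy between the separate, relaxed molecules of the two sides at ωB97M-V/def2-TZVP//B3LYP-D3(BJ)/def2-SVP in the gas phase on the Z-alkene path, 15.3 kcal/mol, and that on the E-alkene path, 14.5 kcal/mol, are about the same. A last look goes to the barriers from the geometry optimisation itself. The barrier in electronic energy above the reactant at its lowest located minimum at B3LYP-D3(BJ)/def2-SVP in the gas phase on the E-alkene path, 17.8 kcal/mol, is lower than that on the Z-alkene path, 19.2 kcal/mol.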